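For the step `F[C:7]F.c1cc([C:3]2=[CH:9]CCCC2)co1>>F[C:7]1(F)[C@H:9]2CCCC[C@@:3]12c1ccoc1`, what sits at the reacting atoms, which bonds are new, and where does the step stand in its class?

On the left, C7 carries two fluorine atoms and nothing else. The second molecule has its double bond between C3 and C9, and both atoms belong to a six-membered carbocycle. C3 bears a furan ring, joined through a ring carbon that has no bond to the ring oxygen, and it has no hydrogen. C9 bears one hydrogen and a methylene group of the six-membered ring.

The step drawn here, read from left to right, is an addition of a singlet carbene to an alkene (cyclopropanation).

The right side is one molecule that holds all the atoms of both partners. C7-C9 and C7-C3 are the two new bonds, and C3-C9 drops to a single bond. No pair of atoms bonded on the left is parted on the right. C7, C3 and C9 make a three-membered ring, which shares C3-C9 with the six-membered ring. In the product, C3 has four carbon neighbours: C7, C9, the furan carbon and a methylene carbon. C9 has three carbon neighbours and its hydrogen. Both C3 and C9 are drawn with a defined configuration.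

One set of geometries, optimised at B3LYP-D3(BJ)/def2-SVP, serves both levels; a reaction energy is the difference between the separate, relaxed molecules of the two sides; electronic energies in the gas phase are used throughout.

This step's reaction energy reads -50.3 kcal/mol at B3LYP-D3(BJ)/def2-SVP and -45.4 kcal/mol at ωB97M-V/def2-TZVP; that is a shift of +4.9 kcal/mol.

For this class (153 counted steps), shifts run from +3.3 kcal/mol to +5.7 kcal/mol in eight cases of ten, with a median of +5.1 kcal/mol; this step is among those counted and lies inside that span.

As to a further step of the class, the estimate of the reaction energy at ωB97M-V/def2-TZVP is the value at B3LYP-D3(BJ)/def2-SVP plus 5.1 kcal/mol, give or take 1.8 kcal/mol (how far that span reaches from its median); that margin is on the change of level alone.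

For this step the rule yields -50.3 kcal/mol plus 5.1 kcal/mol, that is -45.2 kcal/mol; the value computed at ωB97M-V/def2-TZVP is -45.4 kcal/mol; the difference, 0.2 kcal/mol, is inside the margin; without the median shift the two values lie 4.9 kcal/mol apart.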